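Take the step as drawn, and read off which groups sit on the reacting atoms: `C[C:7]#[N+:6][CH-:2]/[C:9](C)=[N:4]/c1cccc(C#N)c1>>C[c:7]1[n:6][cH:2][c:9](C)[n:4]1-c1cccc(C#N)c1`. The step drawn here, read from left to right, is a ring closure of a C-imidoyl nitrile ylide to an imidazole. Start at one end of the open chain on the left. C7 carries a methyl group and is joined by a triple bond to N6, which bears the formal positive charge. Next along comes C2, with one hydrogen and the formal negative charge. What is bonded to C2 on its other side? C9, a carbon with a methyl group of its own and a double bond to N4. And what sits on N4? An aryl group: a phenyl ring with a cyano group in the meta position. That cyano group stands outside the labelled atoms, and you can see that it keeps its bonds on both sides of the arrow. So you have an open chain of five labelled atoms, with C7 and N4 as its ends.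

Which bonds change? Look at those two ends: C7-N4 forms, and it is the one new bond of the step. It closes the chain into a five-membered ring. Now draw the product with alternating double bonds, and compare it bond by bond. C7-N6 drops from a triple to a double bond, C9-N4 drops to a single bond, and C2-C9 rises to a double bond. In the product, `C[c:9]1[cH:2][n:6][c:7](C)[n:4]1-c1cccc(C#N)c1`, N4 bears the aryl group and stands in the ring between C7 and C9, and the formal charges on N6 and C2 are gone.

On geometries from B3LYP-D3(BJ)/def2-SVP throughout: electronic energies in the gas phase, with barriers from the reactant at its lowest located minimum. From B3LYP/def2-SVP to B3LYP-D3(BJ)/def2-SVP this step's barrier goes from 2.8 kcal/mol to 1.7 kcal/mol: by -1.1 kcal/mol. Its class, 40 steps computed alike, has a median of -0.9 kcal/mol for that change, with eight of ten from -1.3 kcal/mol to 0.0 kcal/mol: this step lies inside that span. Add the class's median to a barrier at B3LYP/def2-SVP: in eight of ten or more of these steps the sum lay within 0.9 kcal/mol of the barrier at B3LYP-D3(BJ)/def2-SVP; on a next step of the class allow for as much. This step's own sum, 1.9 kcal/mol, misses its barrier at B3LYP-D3(BJ)/def2-SVP by 0.2 kcal/mol: within the allowance; taken as it is, the barrier at B3LYP/def2-SVP misses that at B3LYP-D3(BJ)/def2-SVP by 1.1 kcal/mol; this step is one of the 40 steps counted.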